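The forecaster had the structures, the bonds that change, the level and the medium before it, and no number from the calculation. The reaction as drawn is `CC[N+:3](=[CH2:1])[O-:5].FC[C:8]#[CH:9]>>CC[N:3]1[CH2:1][C:8](CF)=[CH:9][O:5]1`. The step drawn here, read from left to right, is a 1,3-dipolar cycloaddition of a nitrone to an alkyne. Partner A is `[CH2:1]=[N+:3]([O-:5])CC`, which bears C1, N3 and O5, and partner B is `[CH:9]#[C:8]CF`, which bears C8 and C9.

In partner A, C1 is a methylene end doubly bonded to N3. N3 carries the ethyl group and a formal positive charge, and O5 is singly bonded to N3 with a formal negative charge. In partner B, C8 and C9 are joined by a triple bond; C8 bears the fluoromethyl group and C9 bears a hydrogen. In the product, the bonds C1-C8 and O5-C9 have formed, and a five-membered ring holds N3, C1, C8, C9 and O5. C1-N3 drops to a single bond, and C8-C9 is a double bond in the ring, with the fluoromethyl group still on C8. O5 is attached to the terminal carbon, and C1 to the substituted one.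

From these structures the forecaster reasoned that the linear alkyne would have to bend on the way to the transition state. The forecaster judged that the fluoromethyl group would lower the alkyne orbitals only slightly and that the alkyne would be only mildly activated. It expected the pairing of C1 with the substituted carbon C8 to cost a little extra. The forecaster assumed that bringing two molecules together would add an entropy penalty on top of the electronic barrier. From these terms the forecaster inferred a value for the free-energy barrier.

For the geometry, the forecaster mistook C1 for the nucleophilic terminus, which in a nitrone is the oxygen, and reasoned that C8 would be the more electrophilic alkyne carbon. It expected C1-C8 to be the shorter of the two forming bonds and O5-C9 to be the longer one. Both distances were expected to stay above final bond lengths, and the alkyne was expected to be only partly bent. The forecaster concluded that the transition state would be central.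

Now to the calculation: what follows is free energy (harmonic, 1 M) at ωB97M-V/def2-TZVP on geometries from B3LYP-D3(BJ)/def2-SVP in the gas phase, with each barrier counted from the separated molecules, wherever nothing else is named. The step has a 23.0 kcal/mol barrier above the separated molecules, in free energy (harmonic, 1 M) at ωB97M-V/def2-TZVP//B3LYP-D3(BJ)/def2-SVP in the gas phase. The blind forecast of 26.0 kcal/mol for the barrier in free energy (harmonic, 1 M) above the separated molecules at ωB97M-V/def2-TZVP//B3LYP-D3(BJ)/def2-SVP in the gas phase proved 3.0 kcal/mol too high. The same step carries a reaction energy of -38.0 kcal/mol between the separate, relaxed molecules of the two sides, in free energy (harmonic, 1 M) at ωB97M-V/def2-TZVP//B3LYP-D3(BJ)/def2-SVP in the gas phase. The path runs in one stage.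

The optimised structure of the transition state has a C1-C8 distance of 2.20 Å at the transition state. The forecast of 2.20 Å for C1-C8 proved exactly right, which counts as a hit. The carbon-oxygen contact stands at an O5-C9 distance of 2.06 Å. The forecast of 2.40 Å for O5-C9 proved 0.34 Å too long. The finished ring has a C1-C8 distance of 1.51 Å at the product end of the path and an O5-C9 distance of 1.35 Å.

By bond order is meant the Wiberg bond order in the IAO basis, by charge the IAO charge, at B3LYP-D3(BJ)/def2-SVP. The forming bonds carry a C1-C8 bond order of 0.33 at the transition state and an O5-C9 bond order of 0.35. The bonds inherited from the partners stand at a C1-N3 bond order of 1.41, a C8-C9 bond order of 2.46 and an N3-O5 bond order of 1.22. C1-C8 has made 33% of its change in bond order, and O5-C9 has made 31% of its change in bond order. The two forming bonds have made 32% of their change in bond order on average. The calculation assigns a synchronicity of 0.97 at the transition state, and at the transition state, C1-C8 and O5-C9 are about equally far along. As to the place of this structure along the path, the blind forecast that the transition state would be central does not hold: this is an early transition state.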